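Look at what is drawn, `COC(OC)[C:9]#[N+:1][N-:6][C:4](C(F)(F)F)=[CH2:7]>>COC(OC)[C:9]1=[N:1][N:6]=[C:4](C(F)(F)F)[CH2:7]1`, and start with the groups. At one end of the chain stands C9, which carries a carbon with two methoxy groups and is triple-bonded to N1. N1 bears a formal plus charge, and its neighbour N6 bears a formal minus charge. N6 is joined to C4, which carries the trifluoromethyl group and is double-bonded to C7, a methylene end. What has to happen between the two sides? One new bond forms, C9-C7, and the product is a five-membered ring. In the same step C4-C7 drops to a single bond, N6-C4 rises to a double bond, and C9-N1 goes from a triple to a double bond.

As drawn, from left to right, this step is a 1,5-electrocyclisation of an N-vinyl nitrile imine.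

How close do the two carbons come at the saddle point? The optimised structures have a C9-C7 distance of 2.36 Å at the transition state and a C9-C7 distance of 1.50 Å at the product end of the path. How much of the new bond is there at the saddle point? The charges are IAO charges and the bond orders are of Wiberg's kind, in the IAO basis, at B3LYP-D3(BJ)/def2-SVP. You find C9-C7 with a bond order of 0.34 at the transition state, and C9-C7 has made 27% of its change in bond order. What about the bonds along the chain? Here you read C4-C7 with a bond order of 1.53, N6-C4 with a bond order of 1.33 and C9-N1 with a bond order of 2.04. And the link between the two nitrogens, drawn single on both sides? It stands at N6-N1 with a bond order of 1.35.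

Does charge build up on the two carbons that meet? On the way in you have C9 with a charge of -0.04 e at the reactant end of the path and C7 with a charge of -0.33 e. Next to those stand C9 with a charge of 0.04 e at the transition state and C7 with a charge of -0.35 e.

Where does all this place the saddle point between reactant and product? This is an early transition state. Does the path pause anywhere on the way? The path runs in one stage.

Now, how high is the climb? For the energies, unless something else is named, barriers are counted from the reactant at its lowest located minimum and given in electronic energy, in the gas phase, at ωB97M-V/def2-TZVP//B3LYP-D3(BJ)/def2-SVP. The calculation puts the step at a barrier of 15.1 kcal/mol above the reactant at its lowest located minimum, in electronic energy at ωB97M-V/def2-TZVP//B3LYP-D3(BJ)/def2-SVP in the gas phase. What happens when you surround the molecule with a continuum? Going from the gas phase to the SMD (solvation model based on density) continuum model of acetonitrile at B3LYP-D3(BJ)/def2-SVP, in electronic energy, moves the barrier, counted from the reactant at its lowest located minimum, by 0.3 kcal/mol: the two values count as about the same. And where does the step end? You arrive at a reaction energy that comes to -49.5 kcal/mol between the reactant and the product, each at its lowest located minimum, in electronic energy at ωB97M-V/def2-TZVP//B3LYP-D3(BJ)/def2-SVP in the gas phase.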